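`C[C:9](C)=[N+:5]=[N-:4].C1COC(C[C:7]#[CH:8])O1`

Notes to self, groups first. C9 carries two methyl groups and is bonded to N5, and N4 sits at the end of the diazo unit. On the other partner, C8 is the terminal alkyne carbon with its hydrogen, and C7 carries a methylene that leads on to a ring with two oxygen atoms. The step as drawn: `C[C:9](C)=[N+:5]=[N-:4].C1COC(C[C:7]#[CH:8])O1>>C[C:9]1(C)[N:5]=[N:4][C:7](CC2OCCO2)=[CH:8]1`.

The step drawn here, read from left to right, is a 1,3-dipolar cycloaddition of a diazo compound to an alkyne.

C9-C8 and N4-C7 are the new bonds, C9-N5 drops to a single bond, and C7-C8 drops from a triple to a double bond. The drawn product has a ring of five atoms, with both methyl groups on its one saturated carbon.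

From the structures one would expect the two methyl groups on C9 to make the diazo carbon more nucleophilic. The forecaster reasoned that this should help the interaction with the alkyne. The alkyne would count as only weakly activated, and the methyl groups should bring some cost at the transition state. The forecaster argued that the linear alkyne should distort readily. For the whole step, the trade of two pi bonds for two sigma bonds should release a great deal of energy. That release should be reduced somewhat by the quaternary centre at C9 and by a ring that would fall short of a fully conjugated one.

Now the numbers. For reference, unless something else is named, an energy here is an electronic energy at ωB97M-V/def2-TZVP on geometries from B3LYP-D3(BJ)/def2-SVP in the gas phase and a barrier is counted from the separated molecules.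

The climb to the saddle point comes out as a barrier of 12.5 kcal/mol at ωB97M-V/def2-TZVP//B3LYP-D3(BJ)/def2-SVP in the gas phase, in electronic energy, above the separated molecules. The blind forecast of 15.0 kcal/mol for the barrier in electronic energy above the separated molecules at ωB97M-V/def2-TZVP//B3LYP-D3(BJ)/def2-SVP in the gas phase came out 2.5 kcal/mol too high.

What if the count starts from the pair already in contact? The same saddle point then has a barrier of 15.4 kcal/mol at ωB97M-V/def2-TZVP//B3LYP-D3(BJ)/def2-SVP in the gas phase, in electronic energy, above the complex of the two partners. The method that made the geometries has its own gap between the two zeros. Counted from the complex of the two partners the barrier in electronic energy at B3LYP-D3(BJ)/def2-SVP in the gas phase is 4.3 kcal/mol higher than counted from the separated molecules. The depth of the complex is no sharp number here: in a double-zeta basis close partners borrow each other's basis functions, and that lowers both the complex and the transition state by a few kcal/mol against the separated molecules.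

Next question: what happens to the barrier when the structures stay put and only the method changes? In the calculation, keeping the structures of the saddle point and of the minima on both sides as B3LYP-D3(BJ)/def2-SVP gave them, the barrier in electronic energy above the separated molecules in the gas phase is 10.0 kcal/mol at B3LYP-D3(BJ)/def2-SVP, 14.3 kcal/mol at M06-2X/def2-TZVP, 13.1 kcal/mol at ωB97X-D/6-311+G(d,p), 13.0 kcal/mol at ωB97X-D/def2-SVP and 12.5 kcal/mol at ωB97M-V/def2-TZVP. Set against the geometry's own level, from B3LYP-D3(BJ)/def2-SVP to M06-2X/def2-TZVP//B3LYP-D3(BJ)/def2-SVP the barrier, counted from the separated molecules, rises by 4.3 kcal/mol; both barriers are in electronic energy in the gas phase. In the same comparison, from B3LYP-D3(BJ)/def2-SVP to ωB97X-D/6-311+G(d,p)//B3LYP-D3(BJ)/def2-SVP the barrier, counted from the separated molecules, rises by 3.1 kcal/mol; both barriers are in electronic energy in the gas phase. The third comparison runs the same way: from B3LYP-D3(BJ)/def2-SVP to ωB97X-D/def2-SVP//B3LYP-D3(BJ)/def2-SVP the barrier, counted from the separated molecules, rises by 3.0 kcal/mol; both barriers are in electronic energy in the gas phase.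

Solvent comes last. First, at B3LYP-D3(BJ)/def2-SVP, in electronic energy, a conductor-like polarizable continuum model of acetonitrile in place of the gas phase moves the barrier, counted from the separated molecules, by 0.9 kcal/mol: the two values count as about the same. Next, at B3LYP-D3(BJ)/def2-SVP, in electronic energy, the SMD (solvation model based on density) continuum model of acetonitrile in place of the gas phase moves the barrier, counted from the separated molecules, by 0.5 kcal/mol: the two values count as about the same. Then, at B3LYP-D3(BJ)/def2-SVP, in electronic energy, a conductor-like polarizable continuum model of toluene in place of the gas phase moves the barrier, counted from the separated molecules, by 0.6 kcal/mol: the two values count as about the same. Lastly, at B3LYP-D3(BJ)/def2-SVP, in electronic energy, the SMD (solvation model based on density) continuum model of toluene in place of the gas phase moves the barrier, counted from the separated molecules, by 0.3 kcal/mol: the two values count as about the same.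

Now where the step leads. The step has a -61.0 kcal/mol reaction energy at ωB97M-V/def2-TZVP//B3LYP-D3(BJ)/def2-SVP in the gas phase, in electronic energy, between the separate, relaxed molecules of the two sides. It also has a -58.1 kcal/mol reaction energy at ωB97M-V/def2-TZVP//B3LYP-D3(BJ)/def2-SVP in the gas phase, in electronic energy, between the minima at the two ends of the path. The path shows a -53.0 kcal/mol reaction energy at B3LYP-D3(BJ)/def2-SVP in the gas phase, in electronic energy, between the minima at the two ends of the path. The blind forecast of -47.0 kcal/mol for the reaction energy in electronic energy between the separate, relaxed molecules of the two sides at ωB97M-V/def2-TZVP//B3LYP-D3(BJ)/def2-SVP in the gas phase came out 14.0 kcal/mol too high.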